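`C[CH:7]=[C:8]=O.Fc1ccc([CH:6]=[O:9])cc1>>C[C@@H:7]1[C:8](=O)[O:9][C@@H:6]1c1ccc(F)cc1`

`O=[C:8]=[CH:7]Br.Fc1ccc([CH:6]=[O:9])cc1>>O=[C:8]1[C@@H:7](Br)[C@@H:6](c2ccc(F)cc2)[O:9]1`

The two reactions shown share their class: either one, taken from left to right as drawn, is a [2+2] cycloaddition of a ketene with a carbonyl compound to a beta-lactone.

A single group separates the two structures: C7 carries a methyl group in the methyl member and a bromo group in the bromo member. The left-hand side of each reaction holds two molecules. One is the ketene, in which C7 is doubly bonded to C8 and C8 is doubly bonded to its oxygen; C7 also bears a hydrogen atom beside the varied group. The other is the aldehyde, whose carbonyl carbon C6 carries the para-fluorophenyl ring and is doubly bonded to O9. The right-hand side of each reaction is one molecule, a beta-lactone with a four-membered ring. In both members that ring runs through C6, C7, C8 and O9 and closes back on C6. C7-C6 forms and C8-O9 forms; these are the two new bonds. C7-C8 drops to a single bond and C6-O9 drops to a single bond, and no bond between two labelled atoms is lost outright. The varied group stands directly on C7, an atom whose bonds change, on both sides of each reaction. On the right-hand side, C7 is a ring atom bonded to C6 and C8.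

Neither the kind of energy nor the level changes: each number is an electronic reaction energy at B3LYP-D3(BJ)/def2-SVP; the structures of reactants and products were optimised once, in the gas phase, and both media use them; both reaction energies are defined alike: the difference between the separate, relaxed molecules of the two sides, with the left-hand side subtracted; lower means further towards the negative; at 1.0 kcal/mol or less apart, two reaction energies are too close to call. The methyl member's reaction energy in the gas phase amounts to -29.2 kcal/mol, the bromo member's to -30.5 kcal/mol, so that the bromo member lies 1.3 kcal/mol lower. In a conductor-like polarizable continuum model of toluene the methyl member shows a reaction energy of -29.4 kcal/mol, the bromo member one of -30.9 kcal/mol, so that the bromo member lies 1.5 kcal/mol lower. The bromo member's reaction energy less the methyl member's equals the energy of an exchange on paper, in which the bromo member's reaction runs forwards and the methyl member's backwards. The step from the gas phase to the conductor-like model of toluene changes the reaction energy of the methyl member by -0.2 kcal/mol and that of the bromo member by -0.4 kcal/mol; the difference was -1.3 kcal/mol and becomes -1.5 kcal/mol: a change of 0.2 kcal/mol. The count for this class covers 461 pairs built from 357 reactions: the median sizes are 0.2 kcal/mol for the shift of a reaction energy and 0.2 kcal/mol for the change of a difference; in eight pairs out of ten the change stays at 0.4 kcal/mol or less; ranking is possible in the gas phase for 393 pairs: in the conductor-like model of toluene the ranking comes out the same in 387, opposite in none, too close to call in 6; this pair was itself counted. If the pair is a new one of this class, estimate the difference in the conductor-like model of toluene by the one in the gas phase; eight times out of ten the two lie within 0.4 kcal/mol; of the 393 ranked pairs the ranking survives in 387; for a single reaction energy the median shift, 0.2 kcal/mol, is not above the 0.2 kcal/mol by which a difference changes; the accuracy of the continuum model is not what these counts test. The rule, applied to this pair, misses by 0.2 kcal/mol, within the 0.4 kcal/mol allowed; in the gas phase as in the conductor-like model of toluene, the lower reaction energy belongs to the bromo member.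

How often such an estimate holds was counted on some computed cases of the class; for further cases it may hold less often.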